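`O=[S:2]1(=O)[CH2:5][CH:6]=[CH:8][C:9](c2ccccc2)=[CH:7][CH2:3]1>>O=[S:2]=O.c1ccc(/[C:9](=[CH:8]/[CH:6]=[CH2:5])[CH:7]=[CH2:3])cc1`

`O=[S:2]1(=O)[CH2:5][CH:6]=[CH:8][C:9](c2ccc(C(F)(F)F)cc2)=[CH:7][CH2:3]1>>O=[S:2]=O.FC(F)(F)c1ccc(/[C:9](=[CH:8]/[CH:6]=[CH2:5])[CH:7]=[CH2:3])cc1`

Taken from left to right as drawn, each of the two reactions is a cheletropic loss of sulfur dioxide from a 2,7-dihydrothiepine 1,1-dioxide to a hexa-1,3,5-triene whose middle double bond is cis along the chain.

The two structures differ at one place: where the phenyl member has a hydrogen on the para carbon of the aryl ring, the 4-(trifluoromethyl)phenyl member has a trifluoromethyl group. On the left-hand side of each reaction stands one molecule, a seven-membered ring of S2, C3, C7, C9, C8, C6 and C5, in which S2 carries two oxygens and is bonded to the methylene carbons C3 and C5. On the right-hand side stand two molecules: sulfur dioxide, which holds S2 and its two oxygens, and an open carbon chain running C5, C6, C8, C9, C7, C3. In both reactions the C5-S2 and C3-S2 bonds break, so the seven-membered ring is gone. C5-C6 rises to a double bond, as do C8-C9 and C7-C3; C6-C8 drops to a single bond, as does C9-C7. The aryl ring is bonded to C9 on both sides, and C9 is itself an atom whose bonds change, as an end of C8-C9 and of C9-C7. The changed position lies further off, across the aryl ring, para to the ring carbon bonded to C9.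

The four reaction energies are computed at B3LYP-D3(BJ)/def2-SVP for the gas phase; reactants and products keep the structures optimised at B3LYP-D3(BJ)/def2-SVP, where their harmonic frequencies are computed as well; for both members the reaction energy is taken between the separate, relaxed molecules of the two sides, right-hand side less left-hand side; which member has the lower, that is the more negative, reaction energy is said only for differences above 1.0 kcal/mol; in the free energies the temperature is 298.15 K and each molecule is an ideal gas at 1 atm; both reactions split one molecule into two; the entropy gained with the new free motion enters only the free energy, with a minus sign.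

Taken in electronic energy, the reaction energy is 14.0 kcal/mol in the phenyl member's case and 13.2 kcal/mol in the 4-(trifluoromethyl)phenyl member's: too close to call, the difference being 0.8 kcal/mol.

In free energy the reaction energy of the phenyl member is -3.9 kcal/mol and that of the 4-(trifluoromethyl)phenyl member -5.1 kcal/mol: a difference of 1.2 kcal/mol, and the 4-(trifluoromethyl)phenyl member lies lower.

The 4-(trifluoromethyl)phenyl member's reaction energy less the phenyl member's equals the energy of an exchange on paper, in which the 4-(trifluoromethyl)phenyl member's reaction runs forwards and the phenyl member's backwards.

The step from electronic energy to free energy changes the reaction energy of the phenyl member by -17.9 kcal/mol and that of the 4-(trifluoromethyl)phenyl member by -18.3 kcal/mol; the difference reads -0.8 kcal/mol in electronic energy and -1.2 kcal/mol in free energy and so changes by 0.4 kcal/mol.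

From 92 reactions of this class 128 pairs were formed and counted: the median sizes are 17.9 kcal/mol for the shift of a reaction energy and 0.3 kcal/mol for the change of a difference; in eight pairs out of ten the change stays at 0.7 kcal/mol or less; 82 pairs can be ranked in electronic energy, and in free energy the ranking is unchanged in 75, reversed in none and lost, as too close, in 7; this pair is one of the pairs counted for the class.

In the case of one more pair from this class, the difference in electronic energy is kept as the estimate in free energy, with 0.7 kcal/mol either way covering eight cases out of ten; the lower member stays the lower in 75 of 82 pairs that can be ranked; a difference changes by 0.3 kcal/mol in the median, a reaction energy on its own shifts by 17.9 kcal/mol: at least twice as much; agreement between the two settings is counted; the accuracy of the harmonic treatment is a separate matter.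

This pair: a change of 0.4 kcal/mol in the difference, within the 0.7 kcal/mol that covers eight pairs in ten; no ranking can be given in electronic energy; in free energy the 4-(trifluoromethyl)phenyl member is the lower.

How often such an estimate holds was counted on some computed cases of the class; for further cases it may hold less often.

For steps of this kind the more reliable ωB97M-V/def2-TZVP puts the electronic reaction energy about 7 kcal/mol higher than B3LYP-D3(BJ)/def2-SVP does, which would make it about +21 kcal/mol for the phenyl member and about +20 kcal/mol for the 4-(trifluoromethyl)phenyl member. In free energy that makes about +3 kcal/mol for the phenyl member and about +2 kcal/mol for the 4-(trifluoromethyl)phenyl member, which is uphill, not downhill.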